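The ring of atoms in which the bonds change has five atoms, and the reaction as drawn names them: `CC[N:9]=[N+:7]=[N-:4].C[C:3]([N+](=O)[O-])=[CH2:2]>>CC[N:9]1[N:7]=[N:4][CH2:2][C@@:3]1(C)[N+](=O)[O-]`. At the saddle point the reacting atoms N9, N7, N4, C2 and C3 form this ring.

What does the azide bring to it? `CC[N:9]=[N+:7]=[N-:4]` is a chain of three nitrogens with an ethyl group on N9. N9 is drawn double-bonded to N7, and N7 double-bonded to N4. N7 carries a formal plus charge and N4 a formal minus charge.

What does the alkene bring? In `[CH2:2]=[C:3](C)[N+](=O)[O-]`, C3 carries a methyl group and a nitro group. Its double bond runs to C2, a methylene end with no substituent.

Which ends meet? N9, the nitrogen with the ethyl group, is joined to C3, the carbon with the two substituents. N4, the terminal nitrogen, is joined to C2. N9-C3 forms and N4-C2 forms, so two new bonds span the partners, while N7 takes no new bond to carbon.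

What becomes of the old bonds? N9-N7 drops to a single bond, and C3-C2 drops to a single bond. N7-N4 is drawn double on both sides of the arrow. Nothing breaks as drawn: each atom of the ring stays bonded to its old neighbours.

What stands at the end? `CC[N:9]1[N:7]=[N:4][CH2:2][C@@:3]1(C)[N+](=O)[O-]` holds a ring through N9, N7, N4, C2 and C3. N9 bears the ethyl group and is singly bonded to N7 and C3. C3 bears four different groups: N9, C2, the methyl group and the nitro group. C2 is a methylene link between N4 and C3. The formal charges of the azide chain are gone, and those of the nitro group remain.

How high is the barrier on the way to this ring?

Each number in a solvent rests on single points at the gas-phase geometries, in electronic energy at B3LYP-D3(BJ)/def2-SVP, and is set against the gas phase; the barrier is counted from the complex of the two partners; up to 0.5 kcal/mol counts as about the same. The calculation gives the step a barrier of 18.8 kcal/mol in the gas phase. Acetonitrile raises the barrier by 0.1 kcal/mol in the conductor-like model and lowers it by 0.5 kcal/mol in SMD: both count as about the same as in the gas phase. Toluene leaves the barrier unchanged to the tenth of a kcal/mol in the conductor-like model and lowers it by 0.5 kcal/mol in SMD: both count as about the same as in the gas phase. Between the two solvents in the conductor-like model the barrier differs by 0.1 kcal/mol, which counts as about the same. By charge is meant the IAO charge.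

The labelled atoms are the azide nitrogens N9, N7 and N4 and the alkene carbons C3 and C2: N9-C3 and N4-C2 form, N9-N7 and C3-C2 drop to single bonds, and N7-N4 is drawn double throughout. At the transition state the labelled atoms bear 0.28 e less charge, signs aside, than at the reactant end of the path. In every 100 steps computed alike whose labelled atoms bear over 0.10 e less charge, signs aside, at the transition state, acetonitrile in the conductor-like model lowers the barrier in 31, raises it in 33 and leaves it about the same in 36: this step belongs to the 36 with about the same barrier; in SMD acetonitrile leaves this step's barrier about the same.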